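`FC(F)(F)[C:7]1=[N:4][C@H:2](c2ccccn2)[CH2:5]1>>FC(F)(F)[C:7](/[N:4]=[CH:2]/c1ccccn1)=[CH2:5]`

`CCC(=O)[C@H:2]1[CH2:5][C:7](C(F)(F)F)=[N:4]1>>CCC(=O)/[CH:2]=[N:4]/[C:7](C(F)(F)F)=[CH2:5]`

The two reactions shown share their class: either one, taken from left to right as drawn, is a four-electron ring opening of a 1-azetine.

What stays the same in both: each left-hand side is a four-membered ring of three carbons and one nitrogen, carrying a trifluoromethyl group. Atom by atom: C2 bears one hydrogen and the varied group, N4 is double-bonded to C7, C7 holds the trifluoromethyl group, and C5 is a methylene carbon bonded to both C7 and C2. Each right-hand side is an open chain with the atom sequence C5, C7, N4, C2. The bond changes are identical in the two members. C5-C2 breaks. C5-C7 rises to a double bond. N4-C2 rises to a double bond. C7-N4 drops to a single bond.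

The one change between the members is the group on C2. The 2-pyridyl member has a pyridine ring there, joined through the ring carbon next to the ring nitrogen. The propanoyl member has a propanoyl group there, joined through its carbonyl carbon. On the left-hand side, this group is directly on C2, a ring atom and one end of the bond that breaks. On the right-hand side, it is again directly on C2, now the carbon end of the N4-C2 double bond, at the end of the chain opposite C5.

Which member has the lower, that is the more negative, reaction energy is said only for differences above 1.0 kcal/mol; a reaction energy is, for both members, the difference between the reactant and the product, each at its lowest located minimum, left-hand side subtracted from right-hand side; the level B3LYP-D3(BJ)/def2-SVP and the gas phase are common to the four reaction energies; structures are not part of the comparison: reactants and products are those of B3LYP-D3(BJ)/def2-SVP, and so are the harmonic frequencies; the conditions behind a free energy are an ideal gas at 1 atm for each molecule, and 298.15 K. Taken in electronic energy, the reaction energy is -13.2 kcal/mol in the 2-pyridyl member's case and -10.0 kcal/mol in the propanoyl member's; the two differ by 3.2 kcal/mol, with the 2-pyridyl member the lower. In free energy the reaction energy of the 2-pyridyl member is -13.5 kcal/mol and that of the propanoyl member -10.4 kcal/mol; the 2-pyridyl member's reaction energy is the lower of the two, by 3.1 kcal/mol. The propanoyl member's reaction energy less the 2-pyridyl member's equals the energy of an exchange on paper, in which the propanoyl member's reaction runs forwards and the 2-pyridyl member's backwards. As the kind of energy changes, the 2-pyridyl member's reaction energy shifts by -0.3 kcal/mol, the propanoyl member's by -0.4 kcal/mol: the difference goes from +3.2 kcal/mol to +3.1 kcal/mol, a change of 0.1 kcal/mol. Within the class (313 counted pairs from 264 reactions), signs aside, the median is 1.5 kcal/mol for a reaction energy's shift and 0.4 kcal/mol for a difference's change, and 1.0 kcal/mol bounds the change in eight pairs out of ten; of 232 pairs with a lower member in electronic energy, that member is still the lower in free energy in 198, the other one in none, and the call is too close in 34; this pair was itself counted. For one more pair from the class, the difference in free energy can be put equal to the one in electronic energy, a rule that is off by 1.0 kcal/mol or less eight times out of ten; in 198 of the 232 ranked pairs the lower member stays the same; single reaction energies are shifted at least twice as much, 1.5 kcal/mol against 0.4 kcal/mol in the median; the 1.0 kcal/mol reflects how the differences scatter, not how accurate the harmonic treatment is. This pair's own difference changes by 0.1 kcal/mol between the two settings, within the rule's 1.0 kcal/mol; in electronic energy as in free energy, the lower reaction energy belongs to the 2-pyridyl member.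

How often such an estimate holds was counted on some computed cases of the class; for further cases it may hold less often.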